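What does the step `C[N-:3][N+:9]#[C:1]C(F)(F)F.CC[C:4](C)=[CH2:8]>>CC[C@:4]1(C)[C:1](C(F)(F)F)=[N:9][N:3](C)[CH2:8]1` make and change at its reacting atoms?

On the left, N3 of the nitrile imine carries a methyl group and a negative formal charge, N9 carries a positive formal charge, and C1 carries a trifluoromethyl group. In the alkene, C8 is a methylene end, and C4 bears a methyl group and an ethyl group. As drawn, from left to right, this step is a 1,3-dipolar cycloaddition of a nitrile imine to an alkene.

Two bonds form. C1-C4 forms between the carbon bearing the trifluoromethyl group and the alkene carbon bearing the methyl and ethyl groups. N3-C8 forms between the methylated nitrogen and the methylene end. No atom leaves either partner, and the product is a single molecule that holds every atom of both. C4-C8, a double bond on the left, drops to a single bond. C1-N9 is drawn triple on the left and double in the product. The product is drawn with no formal charge. Its ring has five atoms, read round as C1, N9, N3, C8 and C4. In this ring C4 bears four different groups, namely methyl, ethyl, C1 and C8, and it is drawn with one configuration.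

One set of geometries, optimised at B3LYP-D3(BJ)/def2-SVP, serves both levels; each reaction energy is taken between the separate, relaxed molecules of the two sides; electronic energies in the gas phase are used throughout. From B3LYP-D3(BJ)/def2-SVP to ωB97M-V/def2-TZVP this step's reaction energy goes from -68.9 kcal/mol to -72.5 kcal/mol; the shift is -3.6 kcal/mol. Within the class, over 323 counted steps, the same change of level shifts the reaction energy by -5.1 kcal/mol in the median, by -6.4 kcal/mol to -2.9 kcal/mol in eight of ten; this step, one of those counted, lies inside that span. On a further step of the class, take 5.1 kcal/mol off the value at B3LYP-D3(BJ)/def2-SVP, and the result estimates its reaction energy at ωB97M-V/def2-TZVP, give or take 2.2 kcal/mol (how far the span above reaches from its median); what the margin covers is the shift's spread among the counted steps, not the error of either level. This step by the rule: -68.9 kcal/mol less 5.1 kcal/mol comes to -74.0 kcal/mol; the value computed at ωB97M-V/def2-TZVP is -72.5 kcal/mol, a gap of 1.5 kcal/mol, inside the margin.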